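Question: which bonds change in the step `[CH:5]#[N+:7][NH-:4].C[C:3](C#N)=[CH2:2]>>C[C@:3]1(C#N)[CH:5]=[N:7][NH:4][CH2:2]1`, and what sits at its reacting atoms?

The alkene carbon C3 carries a methyl group and a cyano group, and its double-bond partner C2 is a methylene end; C5 and N4, the two ends of the other reactant, each carry one hydrogen. As drawn, from left to right, this step is a 1,3-dipolar cycloaddition of a nitrile imine to an alkene.

On the left stand two molecules. The first, `[CH:5]#[N+:7][NH-:4]`, is a chain of C5, N7 and N4, with C5-N7 drawn as a triple bond, a formal positive charge on N7 and a formal negative charge on N4. The second, `[CH2:2]=[C:3](C)C#N`, offers its C3-C2 double bond. On the right stands one molecule, `C[C@:3]1(C#N)[CH:5]=[N:7][NH:4][CH2:2]1`, a five-membered ring of C3, C5, N7, N4 and C2 with no formal charges. Two bonds form: C5-C3 and N4-C2. No bond is lost outright: C5-N7 drops to a double bond, and C3-C2 drops to a single bond. C3 is drawn as a stereocentre in the product, with one configuration given.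

A reaction energy here is the product side's energy less the reactant side's, taken between the separate, relaxed molecules of the two sides; throughout this class two molecules become one; energies, geometries and harmonic frequencies alike come from B3LYP-D3(BJ)/def2-SVP, gas phase. For this step the calculation gives a reaction energy of -58.2 kcal/mol in electronic energy and of -52.1 kcal/mol with zero-point energy: its correction is +6.1 kcal/mol. The correction is a change in zero-point energy, the energy that every vibration keeps even at absolute zero: two molecules end as one, so free motion has turned into further vibrations, and the product side holds more zero-point energy. For the 22,029 computed steps of whatever class in which two molecules become one, the largest with 28 non-hydrogen atoms, the corrections have their median at +4.5 kcal/mol; +3.4 kcal/mol to +5.6 kcal/mol holds four in five; where no class is known, add 4.5 kcal/mol to the electronic reaction energy and keep a margin of 1.1 kcal/mol. That count is mostly of cycloadditions, though, and a whole class of any kind can lie outside its margin. In this one class 324 steps are counted: median correction +5.7 kcal/mol, four fifths of them between +4.5 kcal/mol and +6.3 kcal/mol; this step lies inside that range. On a further step of the class the estimate of the reaction energy with zero-point energy is its electronic reaction energy plus 5.7 kcal/mol, give or take 1.2 kcal/mol, that range's farthest reach from its median; a margin here is on the correction alone, not on the reaction energy's own accuracy. For this step the count of molecules alone leads to -53.7 kcal/mol, the calculation to -52.1 kcal/mol: a gap of 1.6 kcal/mol, outside the count's margin of 1.1 kcal/mol. Worked with the class's median, -58.2 kcal/mol plus 5.7 kcal/mol comes to -52.5 kcal/mol, 0.4 kcal/mol from the computed -52.1 kcal/mol, inside the class's margin of 1.2 kcal/mol; on this step the class's rule is the closer of the two.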